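`C[Si](C)(C)[C@H:8]1[CH:7]=[CH:6][O:3]1>>C[Si](C)(C)/[CH:8]=[CH:7]/[CH:6]=[O:3]`

`c1ccc([C@H:8]2[CH:7]=[CH:6][O:3]2)nc1>>c1ccc(/[CH:8]=[CH:7]/[CH:6]=[O:3])nc1`

As drawn, from left to right, either reaction is a four-electron ring opening of a 2H-oxete.

The trimethylsilyl member and the 2-pyridyl member start from the same four-membered ring of one oxygen and three carbons. Its atoms are O3, C6, C7 and C8. O3 is bonded to both C6 and C8, C6 and C7 share a double bond, and C8 is the saturated ring carbon. Each member has one drawn bond that breaks, O3-C8, and no new bond forms between atoms that were apart. The ring opens to a chain of the same four atoms. O3-C6 rises to a double bond. C7-C8 rises to a double bond. C6-C7 drops to a single bond.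

The one group that is changed sits on C8, an end of the bond that breaks. In the trimethylsilyl member, C8 carries a silicon atom with three methyl groups on it. In the 2-pyridyl member, C8 carries a pyridine ring, attached through the ring carbon next to the ring nitrogen. Each product is an open-chain unsaturated aldehyde, with O3 as the carbonyl oxygen on C6. The group on C8 and the aldehyde carbon C6 are drawn trans across the C7-C8 double bond.

Each structure is the one optimised in the gas phase, and the solvent model is laid on it by a single point; the kind of energy and the level stay the same throughout: electronic energy, at B3LYP-D3(BJ)/def2-SVP; gaps of 1.0 kcal/mol or less are left uncalled; the two barriers have one kind of zero: the reactant at its lowest located minimum.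

In the gas phase the calculation gives 25.4 kcal/mol for the trimethylsilyl member and 19.6 kcal/mol for the 2-pyridyl member: the 2-pyridyl member has the lower one, by 5.8 kcal/mol.

The trimethylsilyl member comes to a barrier of 24.1 kcal/mol in a conductor-like polarizable continuum model of acetonitrile, the 2-pyridyl member to one of 17.4 kcal/mol; the 2-pyridyl member's is the lower by 6.7 kcal/mol.

The trimethylsilyl member's barrier moves by -1.3 kcal/mol from the gas phase to the conductor-like model of acetonitrile, the 2-pyridyl member's by -2.2 kcal/mol: the gap (the 2-pyridyl member's barrier less the trimethylsilyl member's) goes from -5.8 kcal/mol to -6.7 kcal/mol and so moves by 0.9 kcal/mol.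

Across 368 counted pairs of 264 reactions in this class, a gap moves by 0.4 kcal/mol in the median where a barrier moves by 1.8 kcal/mol (sizes alone), and by 0.9 kcal/mol or less in eight pairs of ten; the order that is called in the gas phase, in 296 pairs, stands in the conductor-like model of acetonitrile in 287, is turned round in none and is too close to call in 9; this pair is among those counted.

Should a further pair of this class come up, the gap in the conductor-like model of acetonitrile is estimated as the gap in the gas phase, plus or minus 0.9 kcal/mol in eight cases of ten; a single barrier is another matter: its median move, 1.8 kcal/mol, is at least twice the gap's, 0.4 kcal/mol; none of these numbers says how accurate the continuum model is.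

This pair's own move of the gap, 0.9 kcal/mol, lies within the 0.9 kcal/mol of eight in ten; the pair's order holds: the 2-pyridyl member has the lower barrier in the gas phase and in the conductor-like model of acetonitrile.

How often such an estimate holds was counted on some computed cases of the class; for further cases it may hold less often.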